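In the reactant `CC(C)C[C:4](/[CH:1]=[C:2](/C)[O:6][CH:8]=O)=[O:9]`, C4 carries an isobutyl group and a carbonyl oxygen, O9. C2, at the other side of the chain, carries a methyl group and the oxygen O6. Between them stands C1, a carbon with one hydrogen, double-bonded to C2 and single-bonded to C4. O6 is bonded to C8, the carbon of a formyl group, which carries one hydrogen and a doubly bonded oxygen of its own. The two labelled oxygens thus differ as drawn: O6 is a single-bonded ester oxygen on an alkene carbon, and O9 is a ketone oxygen.

The whole step is drawn as `CC(C)C[C:4](/[CH:1]=[C:2](/C)[O:6][CH:8]=O)=[O:9]>>CC(C)C/[C:4](=[CH:1]/[C:2](C)=[O:6])[O:9][CH:8]=O`. In the product `CC(C)C/[C:4](=[CH:1]/[C:2](C)=[O:6])[O:9][CH:8]=O` the roles are exchanged: C2, with its methyl group, bears the ketone oxygen O6, and C4, with its isobutyl group, bears the formyl group through O9. C1 is now double-bonded to C4. Reactant and product are isomers, and they differ in which end of the chain, the methyl end or the isobutyl end, holds the formyl group.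

Reading the two sides against each other gives the list of changes. O9-C8 forms and O6-C8 breaks, so the formyl group passes from one oxygen to the other. C4-C1 rises to a double bond and C1-C2 drops to a single bond. C2-O6 rises to a double bond and O9-C4 drops to a single bond. The methyl group, the isobutyl group and the hydrogen on C1 keep their places.

The step drawn here, read from left to right, is a 1,5-shift of an acyl group between the two oxygens of an enol ester of a 1,3-dicarbonyl compound.

Several things stay open. How do the two ends of the path compare in energy? Where along the stretch in which the bonds change does the transition state lie? Do O9-C8 and O6-C8 change together, or one after the other? And how high is the barrier?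

Two conventions come in here. Unless something else is named, an energy here is an electronic energy at B3LYP-D3(BJ)/def2-SVP in the gas phase, and a barrier is counted from the minimum at the reactant end of the path. By bond order is meant the Wiberg bond order in the IAO basis, by charge the IAO charge.

The atom to watch along the path is C8, with its distances to O9 and to O6. 24% into the stretch of the path in which the bonds change, the electronic energy at B3LYP-D3(BJ)/def2-SVP in the gas phase stands at 4.3 kcal/mol above the minimum at the reactant end of the path; O9-C8 is 2.09 Å long (bond order 0.17), O6-C8 is 1.43 Å long (0.88). The same two distances and their bond orders come up again at a second point. 53% into that stretch the energy stands at 10.2 kcal/mol; O9-C8 is 1.66 Å long (bond order 0.55), O6-C8 is 1.67 Å long (0.55). At 53% of that stretch the path is not yet at its end: the energy there lies 9.4 kcal/mol above the minimum at the product end of the path. The calculation gives a reaction energy of 0.8 kcal/mol in electronic energy between the minima at the two ends of the path at B3LYP-D3(BJ)/def2-SVP in the gas phase.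

Where on the stretch does the transition state lie? The transition state comes at 53% of the stretch of the path in which the bonds change, and judged by how far the bond changes have come, the transition state is central. The path has a single stage.

Do the two bonds at C8 change together, or one after the other? O9-C8 reaches half of its change at 51% of the stretch of the path in which the bonds change, and O6-C8 reaches half of its change at 55% of that stretch.

How high is the climb to the transition state? The climb comes out as a barrier of 10.2 kcal/mol in electronic energy above the minimum at the reactant end of the path at B3LYP-D3(BJ)/def2-SVP in the gas phase. Beside it stands a barrier of 11.6 kcal/mol in electronic energy above the minimum at the reactant end of the path at ωB97M-V/def2-TZVP//B3LYP-D3(BJ)/def2-SVP in the gas phase.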